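`c1ccc([C:5]2=[CH:2][CH:13]=[CH:6][CH2:10][CH2:1]2)nc1.Cl[C:9]#[CH:8]`

The bonds to be made are H10-C8 and H1-C9, and the bonds to be broken are H10-C10 and C1-H1, in the reaction `c1ccc([C:5]2=[CH:2][CH:13]=[CH:6][CH2:10][CH2:1]2)nc1.Cl[C:9]#[CH:8]>>c1ccc(-[c:5]2[cH:1][cH:10][cH:6][cH:13][cH:2]2)nc1.Cl[CH:9]=[CH2:8]`. As drawn, from left to right, this step is a transfer of two hydrogens from a cyclohexadiene to an alkyne, drawn as one step.

The partner `[CH:13]1=[CH:6][CH2:10][CH2:1][C:5](c2ccccn2)=[CH:2]1` has a six-membered carbon ring that bears a pyridine ring. Within the carbon ring, C5 holds the pyridine ring, C1 stands next to C5, and C10 stands next to C1. Each of these two neighbours, C1 and C10, is drawn with two hydrogens, and one of each pair leaves: H1 from C1, H10 from C10. The remaining ring atoms C2, C13 and C6 take part in the drawn double bonds C5-C2 and C13-C6. The other partner, `[CH:8]#[C:9]Cl`, is an alkyne with chlorine on C9 and a hydrogen on C8. H10 goes to C8 and H1 goes to C9. On the right of the arrow stand `[cH:6]1[cH:10][cH:1][c:5](-c2ccccn2)[cH:2][cH:13]1` and `[CH2:8]=[CH:9]Cl`. In the first of these the carbon ring still carries the pyridine ring on C5, and C1, C10, C6, C13 and C2 each hold one hydrogen. In the second, C9 holds chlorine and the former H1, while C8 holds its own hydrogen and the former H10. C8-C9 is drawn as a triple bond on the left and as a double bond on the right.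

Two conventions apply from here on. By bond order is meant the Wiberg bond order in the IAO basis. Unless something else is named, barriers are counted from the complex of the two partners and given in electronic energy, in the gas phase, at B3LYP-D3(BJ)/def2-SVP.

Do the two bonds being made change in concert with each other, and the two being broken likewise? Along the path H10-C8 and H1-C9 change together, and along the path H10-C10 and C1-H1 change together. Along the path the bonds change in one stage.

The atoms to read along the way are H10 and H1, with the carbons that hold them and the carbons of the alkyne. The point at 25% of the stretch of the path in which the bonds change has an electronic energy at B3LYP-D3(BJ)/def2-SVP in the gas phase of 20.9 kcal/mol above the complex of the two partners, with 1.77 Å for H10-C8 (bond order 0.10), 1.78 Å for H1-C9 (0.09), 1.12 Å for H10-C10 (0.82), 1.12 Å for C1-H1 (0.83).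

Where does the transition state lie? 47% of the stretch of the path in which the bonds change lies before the transition state. For the passage across this saddle point the calculation gives a 26.3 kcal/mol barrier at B3LYP-D3(BJ)/def2-SVP in the gas phase, in electronic energy, above the complex of the two partners. Beside it stands a 35.7 kcal/mol barrier at ωB97M-V/def2-TZVP//B3LYP-D3(BJ)/def2-SVP in the gas phase, in electronic energy, above the complex of the two partners.

How far have the four bonds come at that structure? Early or late is judged here by the bond orders: on average the four forming and breaking bonds have come 31% of their way at the transition state (early under 40%, late over 60%), which makes it early; the place on the way, in per cent of the stretch, is a second measure. And at each hydrogen, how do the bond being lost and the bond being made stand against each other at the transition state? At the transition state, H10-C10 and H10-C8 are about equally far along, and C1-H1 and H1-C9 are about equally far along at the transition state.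

Once more H10 and H1 are the atoms to read, with C8 and C9 on one side and C10 and C1 on the other. The point at 74% of the stretch of the path in which the bonds change has an electronic energy at B3LYP-D3(BJ)/def2-SVP in the gas phase of 10.1 kcal/mol below the complex of the two partners, with 1.11 Å for H10-C8 (bond order 0.82), 1.11 Å for H1-C9 (0.80), 1.69 Å for H10-C10 (0.11), 1.62 Å for C1-H1 (0.13).

At 74% of that stretch the path is not yet at its end: the energy there lies 50.6 kcal/mol above the minimum at the product end of the path. For the step as a whole the calculation gives a -60.7 kcal/mol reaction energy at B3LYP-D3(BJ)/def2-SVP in the gas phase, in electronic energy, between the minima at the two ends of the path.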